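`C/[CH:1]=[C:3](/N)[C@H:6](O)[CH:7]=O`

Bonds first. C7-C1 forms. C6-C7 breaks. That is the whole skeleton change, and I commit to it.

Now I read the reactant, `C/[CH:1]=[C:3](/N)[C@H:6](O)[CH:7]=O`. C7 is the aldehyde carbon. It hangs on C6, the carbon that bears the hydroxyl group. C6 is bonded to C3, the carbon with the amino group. C3 is double-bonded to C1, which carries the methyl group. So the chain runs C7, C6, C3, C1.

Now the product, `C[C@H:1]([CH:7]=O)/[C:3](N)=[CH:6]/O`. The aldehyde carbon C7 is attached to C1. C1 is a stereocentre with four single bonds. C3-C1 drops to a single bond. C6-C3 rises to a double bond. C6 keeps its hydroxyl group, C3 keeps its amino group. The formyl group has moved from one end of a three-carbon unit to the other, and the double bond has moved the opposite way.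

At the saddle point the reacting atoms C1, C3, C6 and C7 form a ring of four atoms.

Next I need an energy scale. I fix the convention: what follows is electronic energy at B3LYP-D3(BJ)/def2-SVP in the gas phase wherever nothing else is named, with each barrier counted from the minimum at the reactant end of the path.

The geometries come from that level. Other levels are single points on them. How much does the barrier of this step depend on the level named with it? Which way does each change of level push it?

I start with the dispersion term alone: at B3LYP-D3(BJ)/def2-SVP, in electronic energy, the D3(BJ) dispersion term moves the barrier, counted from the minimum at the reactant end of the path, by 0.3 kcal/mol, which counts as about the same.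

Then I go to the next level, and set against B3LYP-D3(BJ)/def2-SVP, M06-2X/def2-TZVP//B3LYP-D3(BJ)/def2-SVP moves the barrier, counted from the minimum at the reactant end of the path, by 0.4 kcal/mol, which counts as about the same, both in electronic energy in the gas phase.

Then the last level, where set against B3LYP-D3(BJ)/def2-SVP, ωB97M-V/def2-TZVP//B3LYP-D3(BJ)/def2-SVP moves the barrier, counted from the minimum at the reactant end of the path, by 0.9 kcal/mol, which counts as about the same, both in electronic energy in the gas phase.

Shifts done. Now, how high is the barrier itself for this formyl migration? Starting with the geometry's own level, on the geometries optimised at B3LYP-D3(BJ)/def2-SVP, the saddle point's and those of the minima on both sides, the barrier in electronic energy above the minimum at the reactant end of the path in the gas phase comes to 40.7 kcal/mol at B3LYP-D3(BJ)/def2-SVP, 40.4 kcal/mol at B3LYP/def2-SVP, 41.1 kcal/mol at M06-2X/def2-TZVP and 41.6 kcal/mol at ωB97M-V/def2-TZVP.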